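`C[c:5]1[n:2][n:8][cH:10][n:7][n:11]1.C1CC1[CH:1]=[CH2:3]>>C[C@@:5]12[N:2]=[N:8][C@@H:10]([N:7]=[N:11]1)[CH2:3][C@H:1]2C1CC1`

`C[c:5]1[n:2][n:8][cH:10][n:7][n:11]1.CCS[CH:1]=[CH2:3]>>CCS[C@H:1]1[C@:5]2(C)[N:2]=[N:8][C@@H:10]([N:7]=[N:11]2)[CH2:3]1`

As drawn, from left to right, either reaction is a Diels-Alder reaction of an azine with an alkene or allene.

Same in the cyclopropyl member and the ethylthio member: the azine, a tetrazine, which is a six-membered ring of four nitrogens and two carbons, running C5, N2, N8, C10, N7, N11. C5 carries a methyl group and C10 a hydrogen. The partner in each case is an alkene with its double bond between C1 and C3, where C3 is the bare methylene end. Two bonds form: C5-C1 and C10-C3. As drawn, neither reaction breaks a bond outright. C1-C3 drops to a single bond. N2-N8 rises to a double bond. N11-N7 rises to a double bond. C5-N2, C5-N11, N8-C10 and N7-C10 each drops to a single bond.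

The one change is the group on C1, an atom that gains a bond. The cyclopropyl member has a three-membered carbon ring joined to C1 through one ring carbon; the ethylthio member has a sulfur on C1 that carries an ethyl group.

Each product is a bicycle with C5 and C10 as bridgeheads, linked by three two-atom bridges: N2-N8, N11-N7 and C1-C3. The methyl group stays on C5, and the group on C1 sits right next to that bridgehead.

The energies at both levels rest on the geometries optimised at B3LYP-D3(BJ)/def2-SVP; all barriers here are electronic energies in the gas phase; which barrier is the lower is said only for gaps over 1.0 kcal/mol; a barrier means, for both members, the height above the separated molecules.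

The cyclopropyl member comes to a barrier of 10.0 kcal/mol at B3LYP-D3(BJ)/def2-SVP, the ethylthio member to one of 8.6 kcal/mol; the gap is 1.4 kcal/mol, and the lower barrier is the ethylthio member's.

For the cyclopropyl member the barrier at B3LYP-D3(BJ)/def2-TZVP is 13.5 kcal/mol, for the ethylthio member it is 12.9 kcal/mol; at 0.6 kcal/mol apart the two are too close to call.

The cyclopropyl member's barrier moves by +3.5 kcal/mol from B3LYP-D3(BJ)/def2-SVP to B3LYP-D3(BJ)/def2-TZVP, the ethylthio member's by +4.3 kcal/mol: the gap (the ethylthio member's barrier less the cyclopropyl member's) goes from -1.4 kcal/mol to -0.6 kcal/mol and so moves by 0.8 kcal/mol.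

Among 406 counted pairs that 314 reactions of the class form, the same change of level moves a barrier by 4.3 kcal/mol in the median and a pair's gap by 0.6 kcal/mol, sizes without sign; eight of ten gaps move by 1.3 kcal/mol or less; the order that is called at B3LYP-D3(BJ)/def2-SVP, in 254 pairs, stands at B3LYP-D3(BJ)/def2-TZVP in 203, is turned round in none and is too close to call in 51; the count takes in this pair too.

Where a further pair of the class comes in, take the gap at B3LYP-D3(BJ)/def2-SVP as the estimate of the gap at B3LYP-D3(BJ)/def2-TZVP, usually to within 1.3 kcal/mol; a single barrier is another matter: its median move, 4.3 kcal/mol, is at least twice the gap's, 0.6 kcal/mol; the 1.3 kcal/mol comes from the spread of the gaps' moves and says nothing of the error of either level.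

Worked on this pair: a move of 0.8 kcal/mol, within the allowance of 1.3 kcal/mol; the order of the two is called at B3LYP-D3(BJ)/def2-SVP and too close to call at B3LYP-D3(BJ)/def2-TZVP.

How often such an estimate holds was counted on some computed cases of the class; for further cases it may hold less often.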